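Bonds to make and break, as drawn in `CCCc1ccc[n:1][c:6]1[N:8]=[N+:9]=[N-:7]>>CCCc1ccc[n:1]2[c:6]1[n:8][n:9][n:7]2`: N1-N7 has to form, and that is the one new bond. Nothing on my list breaks. C6-N8 and N9-N7 remain bonds on both sides, and I keep them on my list.

As drawn, from left to right, this step is an azide-tetrazole ring closure.

Now I read the left side on its own: `CCCc1ccc[n:1][c:6]1[N:8]=[N+:9]=[N-:7]`. N1 sits in a six-membered ring. C6 is its neighbour in that ring. C6 carries a chain of three nitrogens. N8 is bonded to C6, N9 stands in the middle, and N7 is the outer end. N9 has a formal plus charge and N7 a formal minus charge. The ring carbon on the other side of C6 carries the propyl group. The remaining three ring carbons carry hydrogen. N1 and N7 are unbonded here. That much is plain.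

Then the right side: `CCCc1ccc[n:1]2[c:6]1[n:8][n:9][n:7]2`. It is drawn without formal charges. It has a new five-membered ring fused to the six-membered ring. That new ring holds four nitrogens and one carbon. I walk around it: N1, C6, N8, N9, N7, and back to N1. The two rings share the atoms N1 and C6. The propyl group stays on the carbon next to C6. One molecule goes in, one molecule comes out, and the atoms are the same. My bookkeeping is done.

Four things are open. How high is the barrier? Where does the transition state lie in the stretch of the path in which the bonds change? Does the path pass through an intermediate? And where is N1-N7 half changed?

I need my terms fixed before I can answer any of that. The level is B3LYP-D3(BJ)/def2-SVP in the gas phase and the energies are given in electronic energy, unless something else is named; a barrier is counted from the minimum at the reactant end of the path. Bond orders are Wiberg bond orders in the IAO basis.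

I start out from the reactant end. The thing to look at is the gap between N1 and N7, the one new bond on my list. At 27% of the stretch of the path in which the bonds change the electronic energy at B3LYP-D3(BJ)/def2-SVP in the gas phase is 18.2 kcal/mol above the minimum at the reactant end of the path, with N1-N7 at 2.20 Å (bond order 0.24).

Next I want the summit of the path, and I take its position. The transition state comes at 46% of the stretch of the path in which the bonds change.

Now its height. The step has a 19.6 kcal/mol barrier in electronic energy above the minimum at the reactant end of the path at B3LYP-D3(BJ)/def2-SVP in the gas phase. Beside it stands a 19.4 kcal/mol barrier in electronic energy above the minimum at the reactant end of the path at ωB97M-V/def2-TZVP//B3LYP-D3(BJ)/def2-SVP in the gas phase.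

I want that position in plain terms, measured by the bonds. Judged by how far the bond changes have come, the transition state is early.

What about the intermediate I asked after? I look at the shape of the whole route. The path runs in one stage.

I stay with the same two atoms and take my last open question. N1-N7 is half changed at 60% of the stretch of the path in which the bonds change.

One more place to look at: the far edge of the stretch in which the bonds change. I read N1 and N7 there once again. At 100% of the stretch of the path in which the bonds change the electronic energy at B3LYP-D3(BJ)/def2-SVP in the gas phase is 2.9 kcal/mol above the minimum at the reactant end of the path, with N1-N7 at 1.42 Å (bond order 1.12).

At 100% of that stretch the path is not yet at its end: the energy there lies 3.1 kcal/mol above the minimum at the product end of the path.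

The calculation gives a -0.2 kcal/mol reaction energy in electronic energy between the minima at the two ends of the path at B3LYP-D3(BJ)/def2-SVP in the gas phase.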